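I look at the drawing: `o1[cH:4][cH:1][cH:5][cH:3]1.FC(F)(F)/[N:9]=[CH:8]/c1ccccc1>>FC(F)(F)[N:9]1[C@H:3]2O[C@H:4]([CH:1]=[CH:5]2)[C@H:8]1c1ccccc1`. N9 carries the trifluoromethyl group. C8 carries the phenyl group and one hydrogen, and C8 is double-bonded to N9. C3 and C4 each sit next to the oxygen of the five-membered ring. So two bonds form: C4-C8 and C3-N9. The oxygen then bridges C3 and C4. C1-C5 rises to a double bond. C4-C1 and C5-C3 each drop to a single bond, and C8-N9 drops to a single bond too. The step drawn here, read from left to right, is a hetero-Diels-Alder reaction of a diene with a heterodienophile. At the transition state the reacting atoms form a ring of six atoms, in the exo arrangement.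

How high is the barrier, and where does the step end? I take the blind forecast of these two things before any number. The forecaster reasoned that the trifluoromethyl group should lower the empty pi orbital of the imine. It reasoned that furan would then find a readier partner than a simple alkyl imine. The forecaster expected a barrier typical of furan with an activated partner. The forecaster argued that furan would sacrifice its ring stabilisation. The forecaster thought the bicyclic product would recover only part of it. The forecaster assumed that C8 would lose its phenyl conjugation on turning tetrahedral. It reasoned that an imine should give less gain than an alkene. The forecaster concluded that the reaction should be only mildly downhill.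

Now I fix my terms. The setting, unless another is named: electronic energy, ωB97M-V/def2-TZVP//B3LYP-D3(BJ)/def2-SVP, the gas phase, with a barrier measured from the separated molecules. The saddle point stands at a 22.1 kcal/mol barrier above the separated molecules, in electronic energy at ωB97M-V/def2-TZVP//B3LYP-D3(BJ)/def2-SVP in the gas phase. The blind forecast of 24.0 kcal/mol for the barrier in electronic energy above the separated molecules at ωB97M-V/def2-TZVP//B3LYP-D3(BJ)/def2-SVP in the gas phase came out 1.9 kcal/mol too high, which counts as a hit.

I go on to the other kinds of energy. Zero-point energy is the vibrational energy that a molecule keeps even at absolute zero. With that term I reach a 23.1 kcal/mol barrier above the separated molecules, in electronic energy with zero-point energy at ωB97M-V/def2-TZVP//B3LYP-D3(BJ)/def2-SVP in the gas phase. Next comes a 22.5 kcal/mol barrier above the separated molecules, in enthalpy at ωB97M-V/def2-TZVP//B3LYP-D3(BJ)/def2-SVP in the gas phase. In free energy I land on a 35.0 kcal/mol barrier above the separated molecules, in free energy (low modes after Grimme, 1 M) at ωB97M-V/def2-TZVP//B3LYP-D3(BJ)/def2-SVP in the gas phase.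

Now I keep the geometries and swap the level. On the geometries optimised at B3LYP-D3(BJ)/def2-SVP, the saddle point's and those of the minima on both sides, the barrier in electronic energy above the separated molecules in the gas phase comes to 20.8 kcal/mol at B3LYP-D3(BJ)/def2-SVP, 20.0 kcal/mol at B3LYP-D3(BJ)/6-31G(d), 25.6 kcal/mol at B3LYP-D3(BJ)/def2-TZVP, 20.2 kcal/mol at PBE0-D3(BJ)/def2-TZVP and 22.1 kcal/mol at ωB97M-V/def2-TZVP.

A continuum medium comes last. Going from the gas phase to the SMD (solvation model based on density) continuum model of toluene at B3LYP-D3(BJ)/def2-SVP, in electronic energy, moves the barrier, counted from the separated molecules, by 0.2 kcal/mol: the two values count as about the same.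

That leaves where the step leads. The two sides show a reaction energy of -2.6 kcal/mol between the separate, relaxed molecules of the two sides, in electronic energy at ωB97M-V/def2-TZVP//B3LYP-D3(BJ)/def2-SVP in the gas phase. As for the reaction energy, the blind forecast of -8.0 kcal/mol for the reaction energy in electronic energy between the separate, relaxed molecules of the two sides at ωB97M-V/def2-TZVP//B3LYP-D3(BJ)/def2-SVP in the gas phase came out 5.4 kcal/mol too low. The path shows a reaction energy of 2.9 kcal/mol between the minima at the two ends of the path, in electronic energy at ωB97M-V/def2-TZVP//B3LYP-D3(BJ)/def2-SVP in the gas phase.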